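`C[Si](C)(C)O[C:1]1=[CH:2][C@@H:3](C)[S:5](=O)(=O)[CH2:7]1>>C[Si](C)(C)O[C:1](/[CH:2]=[CH:3]/C)=[CH2:7].O=[S:5]=O`

`COC(OC)[C:1]1=[CH:2][C@H:3](C)[S:5](=O)(=O)[CH2:7]1>>COC(OC)[C:1](/[CH:2]=[CH:3]/C)=[CH2:7].O=[S:5]=O`

The two reactions shown share their class: either one, taken from left to right as drawn, is a cheletropic loss of sulfur dioxide from a 3-sulfolene to a diene.

The group on C1 is the change between the two structures: the trimethylsiloxy member carries a trimethylsiloxy group there, joined through its oxygen, and the dimethoxymethyl member carries a dimethoxymethyl group, joined through its central carbon. On the left-hand side of each reaction stands one molecule with a five-membered ring. Its ring atoms run C1, C2, C3, S5, C7; C3 bears a methyl group and S5 two oxygens. On the right-hand side stand two molecules: an open-chain diene and sulfur dioxide, which contains S5 and its two oxygens. In both members C3-S5 and C7-S5 break, and the ring is gone. C3-C2 rises to a double bond, C1-C7 rises to a double bond, and C2-C1 drops to a single bond. The changed group stands on C1 on each side, and C1 is itself an atom whose bonds change. On the left-hand side C1 is a ring atom with C7 between it and S5; on the right-hand side it is an inner carbon of the diene, with C7 as the methylene end.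

At neither level is a structure relaxed again: reactants and products stand as optimised at B3LYP-D3(BJ)/def2-SVP; a reaction energy is, for both members, the difference between the separate, relaxed molecules of the two sides, left-hand side subtracted from right-hand side; which member has the lower, that is the more negative, reaction energy is said only for differences above 1.0 kcal/mol; the reaction energies compared are electronic ones, for the gas phase.

At B3LYP-D3(BJ)/def2-SVP the trimethylsiloxy member shows a reaction energy of 8.6 kcal/mol, the dimethoxymethyl member one of 11.6 kcal/mol, so that the trimethylsiloxy member lies 3.0 kcal/mol lower.

The trimethylsiloxy member's reaction energy at ωB97M-V/def2-TZVP amounts to 16.6 kcal/mol, the dimethoxymethyl member's to 19.7 kcal/mol; the trimethylsiloxy member's reaction energy is the lower of the two, by 3.1 kcal/mol.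

The difference, the dimethoxymethyl member's reaction energy less the trimethylsiloxy member's, is itself a reaction energy: that of a formal exchange, the dimethoxymethyl member's reaction run forwards and the trimethylsiloxy member's run backwards.

On going from B3LYP-D3(BJ)/def2-SVP to ωB97M-V/def2-TZVP the reaction energy of the trimethylsiloxy member shifts by +8.0 kcal/mol, the one of the dimethoxymethyl member by +8.1 kcal/mol; the difference reads +3.0 kcal/mol at B3LYP-D3(BJ)/def2-SVP and +3.1 kcal/mol at ωB97M-V/def2-TZVP and so changes by 0.1 kcal/mol.

Within the class (438 counted pairs from 294 reactions), a reaction energy shifts by 9.0 kcal/mol in the median, a difference by 0.7 kcal/mol (sizes only); eight in ten differences change by 1.4 kcal/mol at most; a lower member is named at B3LYP-D3(BJ)/def2-SVP in 330 pairs; at ωB97M-V/def2-TZVP that member stays lower in 295, gives way in none, and the call is too close in 35; this pair was itself counted for the class.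

If a pair is a new one of this class, carry the difference at B3LYP-D3(BJ)/def2-SVP over unchanged; eight times out of ten the difference at ωB97M-V/def2-TZVP lies within 1.4 kcal/mol of that; the ranking is kept in 295 of 330 ranked pairs; for a single reaction energy the median shift is 9.0 kcal/mol: at least twice a difference's 0.7 kcal/mol; whether either level is right in itself, these counts do not say.

Carried over unchanged, this pair's difference would be off by 0.1 kcal/mol, within the 1.4 kcal/mol allowed; the ranking is the same both times: the trimethylsiloxy member lies lower at B3LYP-D3(BJ)/def2-SVP and at ωB97M-V/def2-TZVP.

How often such an estimate holds was counted on some computed cases of the class; for further cases it may hold less often.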